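Groups on and next to the reacting atoms come first, in `c1c2CN(Cc2ccc1)C(c1cc(CC)c([c:4]c1OC[CH:1]=[CH2:8])O)=O>>c12CN(C(c3cc(CC)c(O)[c:4]4c3OC[CH:1][CH2:8]4)=O)Cc1cccc2`. C4 is the ring carbon drawn as the radical centre, and it carries no other group. One of its ring neighbours bears the hydroxyl group and the other bears the allyl ether oxygen. The amide group stands on the ring next to that ether carbon. C8 is the methylene end of the allyl group, and C1 is its inner alkene carbon. Two changes to keep in mind: C8-C4 forms, and C8-C1 becomes a single bond, which leaves the radical on C1.

As drawn, the step is a closure of a six-membered ring by an aryl radical onto an allyl group.

The forecaster reasoned that an aryl sigma radical should be very reactive, with its unpaired electron in an in-plane orbital. The forecaster expected a strongly exothermic closure and an early transition state with a long forming bond. The ring constraint should make that bond slightly tighter than in an intermolecular addition. The forecaster argued that the three-atom link through oxygen must bend for C8 to reach the radical orbital, which should add to the barrier. It reasoned that freezing the rotations of the allyl chain should add a further free-energy cost.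

Geometry next. The alkene carbons show C8-C1 at 1.32 Å at the reactant end. For the forming bond, the computation finds a C8-C4 separation of 2.32 Å at the saddle point, alongside C8-C1 measuring 1.35 Å in the transition state. The guess of 2.32 Å for C8-C4 was right to the printed digit. For comparison, the closed ring has C8-C4 at 1.51 Å in the path's last minimum, with C8-C1 at 1.48 Å at the path's end.

Now, how high is the climb? Gas-phase free energy (298 K and 1 atm, Grimme's treatment of low modes) is meant, counted from the path's first minimum. Behind both energies and geometries stands OrbMol v2 (a neural network potential). The ring closure has a 6.2 kcal/mol barrier. The blind guess of 8.5 kcal/mol for the barrier proved 2.3 kcal/mol too high. And where does the step finish? The closure comes with a reaction energy of -38.2 kcal/mol between the minima at either end. The barrier rests on one starting conformer. The potential mimics ωB97M-V/def2-TZVPD.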